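The alkyne `[CH:4]#[C:8][Si](C)(C)C` carries a trimethylsilyl group on C8 and a hydrogen on the terminal carbon C4, while the alkyne `[CH:4]#[C:8]c1ccc(OC)cc1` carries a 4-methoxyphenyl group on C8 and again a hydrogen on C4. Both alkynes react with `[N-]=[N+]=O`. The reaction as drawn for the trimethylsilyl member is `[N-:5]=[N+:6]=[O:1].C[Si](C)(C)[C:8]#[CH:4]>>C[Si](C)(C)[c:8]1[o:1][n:6][n:5][cH:4]1`: O1 forms a new bond to C8 and N5 forms a new bond to C4. The product ring holds five atoms. The two reactions differ in the group on C8 and in nothing else, and that group sits directly on an atom that gains a bond.

The forecaster reasoned that the substituent on C8 would be decisive. The forecaster pictured positive character developing on that carbon. It judged that the 4-methoxyphenyl group would spread such charge into the ring and out to the methoxy oxygen. The trimethylsilyl group was expected to be a weaker donor with no pi system to conjugate. Its sigma donation should only mildly stabilize a positive center on C8. The forecaster concluded that the 4-methoxyphenyl member would have the lower barrier, and it also guessed a size for the gap.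

Here the level is ωB97M-V/def2-TZVP//B3LYP-D3(BJ)/def2-SVP in the gas phase, energies are told in electronic energy and a barrier is measured from the separated molecules, save where something else is named. The blind forecast that the 4-methoxyphenyl member would have the lower barrier does not hold: the barrier in electronic energy above the separated molecules at ωB97M-V/def2-TZVP//B3LYP-D3(BJ)/def2-SVP in the gas phase for the trimethylsilyl member, 27.1 kcal/mol, is lower than that for the 4-methoxyphenyl member, 28.9 kcal/mol. On the size of the gap, the blind forecast of 3.0 kcal/mol for the gap by which the 4-methoxyphenyl member would lie below the other, both barriers taken in electronic energy above the separated molecules at ωB97M-V/def2-TZVP//B3LYP-D3(BJ)/def2-SVP in the gas phase, came out 4.8 kcal/mol too large. From one member to the other, the barrier in electronic energy above the separated molecules at ωB97M-V/def2-TZVP//B3LYP-D3(BJ)/def2-SVP in the gas phase of the trimethylsilyl member lies 1.8 kcal/mol below that of the 4-methoxyphenyl member.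

What do the two transition states look like? At each of them the reacting atoms form a ring of five atoms. By bond order is meant the Wiberg bond order in the IAO basis, by charge the IAO charge, at B3LYP-D3(BJ)/def2-SVP. The next bond to ask about is O1-C8, the one that ends on the carbon carrying the group. Its partner N5-C4, at the carbon that bears hydrogen, is the bond to read alongside. The calculation has 2.23 Å for O1-C8 and 1.95 Å for N5-C4 at the transition state of the trimethylsilyl member, against 2.25 Å for O1-C8 and 1.98 Å for N5-C4 at the transition state of the 4-methoxyphenyl member. The two members are about the same in the O1-C8 distance, the charge on O1 and the charge on N5, all at the transition state. The transition state is early in both members.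

The carbon that carries the group comes next: the charge on C8 at the transition state of the trimethylsilyl member, -0.26 e, is more negative than that at the transition state of the 4-methoxyphenyl member, 0.02 e. At the other alkyne carbon, the charge on C4 at the transition state of the 4-methoxyphenyl member, -0.21 e, is more negative than that at the transition state of the trimethylsilyl member, -0.17 e.

For the step as a whole, the reaction energy in electronic energy between the separate, relaxed molecules of the two sides at ωB97M-V/def2-TZVP//B3LYP-D3(BJ)/def2-SVP in the gas phase for the 4-methoxyphenyl member, -46.8 kcal/mol, is lower than that for the trimethylsilyl member, -40.3 kcal/mol. The final comparison concerns the barrier once more: the barrier in electronic energy above the separated molecules at B3LYP-D3(BJ)/def2-SVP in the gas phase for the trimethylsilyl member, 20.6 kcal/mol, is lower than that for the 4-methoxyphenyl member, 22.8 kcal/mol.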